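`Fc1c(F)c(F)c(C[S@H+:7][SiH2-:2])c(F)c1F`

Three groups sit on S7 in the reactant as drawn: a pentafluorobenzyl group, joined through its methylene carbon, the silicon atom Si2 and the hydrogen atom H7; the reaction as drawn is `Fc1c(F)c(F)c(C[S@H+:7][SiH2-:2])c(F)c1F>>Fc1c(F)c(F)c(C[S:7][SiH3:2])c(F)c1F`. The step drawn here, read from left to right, is a shift of a hydrogen from sulfur to silicon in the Lewis adduct of a silylene with a single thiol molecule, the second half of the insertion into the S-H bond, computed in the gas phase. The pentafluorobenzyl group places five fluorine atoms on the benzene ring, one on every ring carbon apart from the carbon that holds the methylene group. S7 carries a formal positive charge in the reactant and is three-coordinate, with the methylene carbon as its only carbon neighbour. Next to it, Si2 carries a formal negative charge and bears two hydrogen atoms besides its bond to S7. H7 is the one atom that changes its partner: the S7-H7 bond breaks and the Si2-H7 bond forms. In the product, the new Si2-H7 bond gives Si2 three hydrogen atoms, S7 bears no hydrogen, and neither atom has a formal charge. Counted from the reactant at its lowest located minimum: electronic energies, gas phase, geometries from B3LYP-D3(BJ)/def2-SVP throughout. Between B3LYP-D3(BJ)/def2-SVP and B3LYP-D3(BJ)/def2-TZVP this step's barrier moves by +0.8 kcal/mol: from 16.7 kcal/mol to 17.5 kcal/mol. In its class the 141 steps computed alike have a median move of +1.1 kcal/mol; eight of ten are found in the span from +0.3 kcal/mol to +1.5 kcal/mol: this step lies inside that span. Take what B3LYP-D3(BJ)/def2-SVP gives for the barrier of a next step computed alike, add the class's median, and the result estimates the B3LYP-D3(BJ)/def2-TZVP barrier within an allowance of 0.8 kcal/mol: it held in eight of ten or more of these steps. Two distances for this step: 0.8 kcal/mol between its barriers at B3LYP-D3(BJ)/def2-SVP and at B3LYP-D3(BJ)/def2-TZVP as they stand, 0.3 kcal/mol once the median is added (17.8 kcal/mol): the latter is within the allowance. The 141 steps counted include this step.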